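Of the groups at the reacting atoms in `[CH:1]#[N+:6][S-:8].CC(C)[C:9]1=[CH:7]CCC1>>CC(C)[C@@:9]12CCC[C@@H:7]1[S:8][N:6]=[CH:1]2`, one is neither a hydrogen nor a ring member: the isopropyl group on C9. It is attached through its branching carbon, which bears two methyl groups. C9 is otherwise tied into the carbocycle, holding the double bond to C7 and a ring methylene group. C7 carries one hydrogen and the ring methylene group on its other side. The alkene `CC(C)C1=CCCC1` is thus a five-membered carbocycle with a single branch. The other molecule, `[CH:1]#[N+:6][S-:8]`, is a chain of three heavy atoms. C1 carries one hydrogen and is triply bonded to N6, which stands in the middle with a formal positive charge. S8 closes the chain with a formal negative charge. That hydrogen is the one substituent on the chain.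

As drawn, from left to right, this step is a 1,3-dipolar cycloaddition of a nitrile sulfide to an alkene.

Two bonds form. C1-C9 joins the carbon end of the chain to the alkene carbon that bears the isopropyl group, and S8-C7 joins the sulfur end to the alkene carbon that bears hydrogen. No bond breaks outright. C9-C7 drops to a single bond, and C1-N6 drops from a triple to a double bond. The nitrogen-sulfur link is drawn as a single bond on both sides. In the product, `CC(C)[C@:9]12[CH:1]=[N:6][S:8][C@H:7]1CCC2`, the formal charges on N6 and S8 no longer appear. The three atoms of the chain and the two alkene carbons now make up a new five-membered ring, running from C9 through C7, S8, N6 and C1 back to C9. That ring shares C9-C7 with the carbocycle, so the product is a fused bicycle. C9 now bears four carbon substituents: the isopropyl group, the ring methylene group, C7 and C1. C7 bears S8, C9, the ring methylene group and its hydrogen, and C1 keeps its hydrogen. Both C9 and C7 are stereocentres as drawn. What the two drawn ends leave open is how far C1-C9 and S8-C7 have come at the saddle point, and a path followed from that point down to both ends addresses this.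

Energies are electronic, at B3LYP-D3(BJ)/def2-SVP in the gas phase, counted from the complex of the two partners; how far a bond has come means the share made of its change in Wiberg bond order between the path's two ends. 10.0 kcal/mol is the barrier, -40.9 kcal/mol the reaction energy. The saddle point has C1-C9 at 2.21 Å (bond order 0.28) and S8-C7 at 2.89 Å (bond order 0.23). At the saddle point the two forming bonds have come 26% of their way on the mean; its class, 410 steps computed alike, has a median of 27%, with eight of ten from 22% to 32%: this step lies inside that span. Of these steps the half with a reaction energy of -33.6 kcal/mol or under has its saddle points at a median of 26%, the other half at 29%: in this class the bonds have come less far at the saddle points of the more downhill steps; this step is of the more downhill half. Three classes, computed alike and ordered by their median reaction energies, each with that median and, behind it, the median of how far the bonds have come at its saddle points: this step's class, 410 steps: -33.6 kcal/mol, 27%; a 1,3-dipolar cycloaddition of an azimine to an alkene, 45 steps: -26.9 kcal/mol, 39%; a 1,3-dipolar cycloaddition of nitrous oxide to an alkene, 71 steps: +0.9 kcal/mol, 42%. Eight of ten or more of the steps of this step's class keep within 5 points of its median; allow for as much on a next step of the class; less far the more downhill that next step is. This step's reaction energy is better taken from ωB97M-V/def2-TZVP, which on the same geometries gives -49.6 kcal/mol. At ωB97M-V/def2-TZVP the median reaction energy for this step's class would be about -44 kcal/mol in place of -33.6 kcal/mol. At ωB97M-V/def2-TZVP the median reaction energy for the 1,3-dipolar cycloaddition of nitrous oxide to an alkene would be about -5 kcal/mol in place of +0.9 kcal/mol, so over half of the steps counted for it are downhill, not uphill.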